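How do I read the step `O=[S@:9](C1CCC1)[O:2][CH2:8][CH:6]=[CH2:4]>>O=[S@@:9](C1CCC1)([CH2:4][CH:6]=[CH2:8])=[O:2]`, and what do I carry over to a further step of its kind?

Start with the bond that has to be made: C4-S9 forms. In the same step, C8-O2 breaks. The step drawn here, read from left to right, is a [2,3] rearrangement of an allyl sulfinate to an allyl sulfone. On the left stands the allyl sulfinate. Its sulfur, S9, has three neighbours as drawn: a doubly bonded oxygen that carries no label, the singly bonded O2, and a cyclobutyl group. That group is a ring of four carbons, joined to sulfur through one ring carbon. O2 is bonded to C8, a methylene carbon; C8 is bonded to C6, a methine carbon, and C6 is doubly bonded to C4, a terminal methylene. S9 is a stereocentre here, with three neighbours that all differ. On the right stands the allyl sulfone. There S9 has four neighbours: two doubly bonded oxygens, one of them O2, the cyclobutyl group and C4. The allyl chain is attached to sulfur through C4, and C8 is now the terminal methylene. Along the chain, C4-C6 drops to a single bond and C6-C8 rises to a double bond. At sulfur, O2-S9 rises to a double bond.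

The energies are electronic, in the gas phase; by reaction energy is meant the difference between the reactant and the product, each at its lowest located minimum; only the level of the energy changes: the geometries are those of B3LYP-D3(BJ)/def2-SVP. At B3LYP-D3(BJ)/def2-SVP this step's reaction energy is 4.0 kcal/mol; at ωB97M-V/def2-TZVP it is -10.6 kcal/mol: the reaction energy shifts by -14.6 kcal/mol; the reaction energy's sign turns between the two levels. Among the 97 steps counted for this class, the median shift is -14.6 kcal/mol, with eight of ten between -15.5 kcal/mol and -13.5 kcal/mol; among those counted, this step lies inside that span. Given a further step of the class, take 14.6 kcal/mol off its reaction energy at B3LYP-D3(BJ)/def2-SVP to estimate the one at ωB97M-V/def2-TZVP, usually to within 1.1 kcal/mol, that span's farthest reach from its median; such a margin covers the move from one level to the other and says nothing of the error left at the second. Worked on this step, 4.0 kcal/mol less 14.6 kcal/mol makes -10.6 kcal/mol: the value at ωB97M-V/def2-TZVP, to the tenth.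

How often such an estimate holds was counted on some computed cases of the class; for further cases it may hold less often.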